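A first look at the step `c1c[nH:9][c:5](cc1)=[O:2].CC(C)(C)O[C@:1](Oc1ccccc1)([N@@H+:8]1[C@@H](Cc2ccccc2)CN[C@H]1Cc1ccccc1)[O-:6]>>c1ccc(C[C@@H]2[N:8]([C@H](Cc3ccccc3)NC2)[C@@:1]([OH:6])(Oc2ccccc2)OC(C)(C)C)cc1.c1[n:9][c:5]([OH:2])ccc1` draws the eye to the two charges in the substrate. The forecaster thought that a zwitterion with adjacent charges on one carbon would be very poorly stabilised in the gas phase. The drawing shows a proton relay through 2-pyridone which converts a zwitterionic tetrahedral adduct into the neutral form. In the substrate, C1 carries a tert-butoxy group, a phenoxy group, the negatively charged O6 and the positively charged N8, and H8 sits on N8. The pyridone holds H9 on its ring nitrogen N9, and its C5 bears O2. The bonds O6-H9 and H8-O2 form, while N8-H8 and N9-H9 break.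

The forecaster judged O6 to be a very strong base, tempered somewhat by the two neighbouring oxygens on C1. It thought N8 a strongly acidic ammonium centre. It reasoned that neutralising the charges should be strongly downhill even after paying for the tautomer change in the pyridone. It concluded that the transition state should be early and that the barrier should be low. The forecaster assumed that the partners would be preorganised for the transfer, with modest heavy-atom motion. It also expected the free energy correction to shave the barrier further, since the zero-point energy of the moving protons would be lost at the saddle.

The forecaster reasoned that O6 would pull H9 first because that would be the strongest driving force. It thought that developing anion character on the pyridone would then make O2 basic enough to strip H8 from N8. It pictured H9 in the transition state as roughly shared but closer to N9. H8 should sit mostly on N8 in a short, strong contact with O2. The forecaster expected the H8-O2 distance to exceed the O6-H9 distance.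

The height of the barrier is the question to take up now. Behind both energies and geometries stands the neural network potential OrbMol v2. Values are gas-phase free energy (1 atm, 298 K, low modes after Grimme), measured from the minimum at the start of the path; at the start of the path the molecules form one complex. This step has a barrier of 4.0 kcal/mol. The blind forecast of 3.0 kcal/mol for the barrier proved 1.0 kcal/mol too low. For the step as a whole, the calculation places a reaction energy of 0.9 kcal/mol between the minima at either end, with the products together as one complex. At this level and between these minima, the step is slightly uphill, not strongly downhill as forecast. One conformer and arrangement of the partners was followed, and a lower one is not ruled out.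

Turning to the geometry, the reactant has N8-H8 measuring 1.04 Å at the start of the path and N9-H9 at 1.05 Å at the reactant end of the path. The saddle point shows N8-H8 at 1.16 Å at the saddle point and N9-H9 at 1.52 Å at the saddle point. GFN2-xTB provided the bond orders, of Wiberg's kind. For these two breaking bonds, the optimised structure shows an N8-H8 bond order of 0.59 at the saddle point and an N9-H9 bond order of 0.21. Two bonds between heavy atoms belong to the same picture, with a C1-O6 bond order of 1.08 and an O2-C5 bond order of 1.34.

The forming bonds remain. In the product, the computed structure has O6-H9 of length 1.00 Å at the end of the path and H8-O2 at 1.00 Å at the product end. The saddle point carries an O6-H9 bond order of 0.65 in the transition state and an H8-O2 bond order of 0.29. Its geometry places O6-H9 at 1.06 Å at the saddle point. The forecast of 1.30 Å for O6-H9 lay 0.24 Å too long. The guess that H9 would lie closer to N9 did not hold, as it sits closer to O6 at the saddle point. On the oxygen of the pyridone, the structure has H8-O2 of length 1.36 Å at the transition state. The forecast of 1.50 Å for H8-O2 proved 0.14 Å too long. The potential was fitted to ωB97M-V in def2-TZVPD. To match DFT on steps of this kind, the energy of the saddle point was lowered by three tenths of a kcal/mol.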